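The forecaster could see the drawn structures, the bonds that change and the kind of calculation asked for. It could see no number from that calculation. The reaction as drawn is `[O:8]([C:6](C)(C)[CH3:9])[C:4](=[O:1])N1CCN(Cc2ccc(cc2)Cl)/C1=C/[N+]([O-])=O>>C[C:6](=[CH2:9])C.C1(=C/[N+]([O-])=O)/N([C:4](=[O:8])[OH:1])CCN1Cc1ccc(Cl)cc1`.

The drawing shows a loss of isobutene from a tert-butyl carbamate.

Which atoms take part? In the reactant, C6 bears O8, C9 and two further methyl groups. C4 bears O8, a ring nitrogen and a double bond to O1, and H9 sits on C9. Among the drawn changes, O1-H9 forms; C6-O8 and C9-H9 break. In the products, C6 and C9 share a double bond, O8 is double-bonded to C4, and O1 bears the former H9 and a single bond to C4.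

How high should the barrier be? The forecaster reasoned that O1 would act as an internal base and take H9. It expected C6-O8 to stretch in advance of the hydrogen transfer. The forecaster pictured a transition state like a tight ion pair of a tert-butyl cation and a carbamate anion. It reasoned that the two other methyl groups at C6 would stabilise that positive charge. The forecaster thought that the nitrovinyl group would draw on the lone pair of the nitrogen at C4. It reasoned that this would make the carbamate a better leaving group and O1 a weaker base. It expected these effects to offset each other with a small net lowering. The forecaster reasoned that the gas phase would offer nothing to stabilise the charge separation.

Where should H9 stand at the saddle point? The forecaster pictured H9 in flight between C9 and O1. It reasoned that a strongly basic developing carbamate oxygen would drive the hydrogen transfer. It expected C9-H9 and O1-H9 to be stretched to similar distances.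

Now the calculation, and the height of the barrier.

The coordinates and energies stem from OrbMol v2, which is a neural network potential. The potential stands in for ωB97M-V in def2-TZVPD. The electronic energies were corrected by a small network taught on similar steps at the potential's target DFT level.

From here on, the measure is gas-phase free energy (298 K, 1 atm, Grimme's treatment of low modes), from the minimum at the start of the path. The calculation arrives at a barrier that comes to 32.6 kcal/mol. The blind forecast of 36.0 kcal/mol for the barrier was 3.4 kcal/mol too high. The whole step comes with an energy of reaction of 6.9 kcal/mol between the two end minima, with the products still together as one complex. The path was traced from a single initial conformer.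

What happens at the heavy atoms? For the bonds themselves, Wiberg bond orders stem from GFN2-xTB. The reactant has C6-O8 of length 1.47 Å at the start of the path. The saddle point shows C6-O8 at 2.31 Å. Its structure also has a bond order of 0.14 for C6-O8. Around C4, the same structure has a bond order of 1.41 for C4-O1 and a bond order of 1.50 for O8-C4. Between the two carbons of the alkene, it has a bond order of 1.36 for C6-C9.

And the hydrogen? The optimised transition state gives H9 a bond order of 0.58 for C9-H9 and a bond order of 0.22 for O1-H9. On the carbon side, the reactant has C9-H9 measuring 1.09 Å at the path's reactant end. Against that stands a C9-H9 distance of 1.22 Å in the transition state. The forecast of 1.30 Å for C9-H9 was 0.08 Å too long. On the oxygen side, the product has O1-H9 of length 0.98 Å at the end of the path. Against that stands an O1-H9 distance of 1.47 Å in the transition state. The guess of 1.32 Å for O1-H9 ended up 0.15 Å too short. Thermal terms come from the potential without the correction.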